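What is the barrier of the step `COC(=O)C[N+:5](=[CH2:8])[O-:2].C1CC1[CH:3]=[CH2:1]>>COC(=O)C[N:5]1[CH2:8][CH2:1][C@@H:3](C2CC2)[O:2]1` at each of four levels of theory, and what shift separates each single-point level from the level of the geometry?

Two bonds form, C8-C1 and O2-C3. C8-N5 drops to a single bond, and C1-C3 drops to a single bond. The step drawn here, read from left to right, is a 1,3-dipolar cycloaddition of a nitrone to an alkene. In the nitrone `[CH2:8]=[N+:5]([O-:2])CC(=O)OC`, C8 is a methylene end joined to N5. N5 carries the formal positive charge, O2 carries the formal negative charge, and a methylene group links N5 to the methyl ester group. In the alkene `[CH2:1]=[CH:3]C1CC1`, C1 is the terminal carbon and C3 bears the cyclopropyl group. The product `COC(=O)C[N:5]1[CH2:8][CH2:1][C@@H:3](C2CC2)[O:2]1` contains a five-membered ring of N5, C8, C1, C3 and O2, with the cyclopropyl group on C3 and the ester side chain on N5.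

The saddle point and the minima on both sides were optimised at B3LYP-D3(BJ)/def2-SVP, and every other level is a single point on those geometries. The saddle point is exo, and its reacting atoms form a ring of five atoms. How high does it stand above the separated molecules, what energy separates the two sides of the step, and how far do these numbers differ from level to level?

The level is B3LYP-D3(BJ)/def2-SVP in the gas phase, the energies are given in electronic energy and a barrier is counted from the separated molecules, unless something else is named. For the optimised saddle point, the calculation finds a barrier that comes to 4.8 kcal/mol above the separated molecules, in electronic energy at B3LYP-D3(BJ)/def2-SVP in the gas phase. The two sides of the step are separated by a reaction energy of -34.5 kcal/mol between the separate, relaxed molecules of the two sides, in electronic energy at B3LYP-D3(BJ)/def2-SVP in the gas phase.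

Three levels remain, and their names share one basis set. They can be taken one functional after another.

For the saddle point, the first single point yields a barrier that comes to 11.7 kcal/mol above the separated molecules, in electronic energy at M06-2X/def2-TZVP//B3LYP-D3(BJ)/def2-SVP in the gas phase. Between the two sides of the step it has a reaction energy of -36.3 kcal/mol between the separate, relaxed molecules of the two sides, in electronic energy at M06-2X/def2-TZVP//B3LYP-D3(BJ)/def2-SVP in the gas phase. As for the shift, going from B3LYP-D3(BJ)/def2-SVP to M06-2X/def2-TZVP//B3LYP-D3(BJ)/def2-SVP, in electronic energy in the gas phase, raises the barrier, counted from the separated molecules, by 6.9 kcal/mol.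

What does the second single point give on the structures already in hand? The saddle point stands at a barrier that comes to 10.9 kcal/mol above the separated molecules, in electronic energy at ωB97M-V/def2-TZVP//B3LYP-D3(BJ)/def2-SVP in the gas phase. The step as a whole comes out with a reaction energy of -37.5 kcal/mol between the separate, relaxed molecules of the two sides, in electronic energy at ωB97M-V/def2-TZVP//B3LYP-D3(BJ)/def2-SVP in the gas phase. Here the shift is plain: going from B3LYP-D3(BJ)/def2-SVP to ωB97M-V/def2-TZVP//B3LYP-D3(BJ)/def2-SVP, in electronic energy in the gas phase, raises the barrier, counted from the separated molecules, by 6.1 kcal/mol.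

The answer of the last single point for the saddle point is a barrier that comes to 12.3 kcal/mol above the separated molecules, in electronic energy at ωB97X-D/def2-TZVP//B3LYP-D3(BJ)/def2-SVP in the gas phase. For the whole step, the calculation arrives at a reaction energy of -34.6 kcal/mol between the separate, relaxed molecules of the two sides, in electronic energy at ωB97X-D/def2-TZVP//B3LYP-D3(BJ)/def2-SVP in the gas phase. The remaining shift completes the answer: going from B3LYP-D3(BJ)/def2-SVP to ωB97X-D/def2-TZVP//B3LYP-D3(BJ)/def2-SVP, in electronic energy in the gas phase, raises the barrier, counted from the separated molecules, by 7.5 kcal/mol.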